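Methyl groups and aryl rings flank the reacting atoms in `C/[CH:7]=[N+:4](/C)[O-:6].Fc1ccc([C:3](c2ccccc2)=[S:9])cc1>>C[C@H:7]1[N:4](C)[O:6][C@@:3](c2ccccc2)(c2ccc(F)cc2)[S:9]1`.

The step drawn here, read from left to right, is a 1,3-dipolar cycloaddition of a nitrone to a thiocarbonyl group. The other way round in which these two partners could join is not computed here, so this calculation says nothing on which way round is preferred.

What is each molecule on the left side? One is the nitrone, a chain of three atoms: C7, N4 and O6. It has a double bond between C7 and N4, a formal positive charge on N4 and a formal negative charge on O6. The other is the thiocarbonyl partner, with a double bond between C3 and S9.

Which groups stand at the reacting atoms? C7 carries a methyl group and one hydrogen, and N4 carries another methyl group. C3 carries two aryl rings: a plain phenyl ring and a phenyl ring with fluorine para to C3.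

Which bonds are new on the right side? Two bonds form: C7-S9 and O6-C3.

What becomes of the two double bonds? C7-N4 drops to a single bond. S9-C3 drops to a single bond. The formal charges on N4 and O6 are gone.

What stands on the right side? One neutral molecule, `C[C@@H]1S[C@](c2ccccc2)(c2ccc(F)cc2)ON1C`, stands there. It is a five-membered ring of two carbons, one nitrogen, one oxygen and one sulfur.

Which atoms become stereocentres? C7 and C3 are stereocentres in the product, each drawn with one defined configuration, and neither is one in the reactants.

The class is one in which two molecules become one; the level is B3LYP-D3(BJ)/def2-SVP in the gas phase, for geometries and harmonic frequencies too; each reaction energy is the difference between the separate, relaxed molecules of the two sides: what the product side has, less what the reactant side has; each species counts as an ideal gas at 1 atm, 298.15 K. For this step the calculation gives a reaction energy of -20.2 kcal/mol in electronic energy and of -3.6 kcal/mol in free energy: its correction is +16.6 kcal/mol. Two molecules end as one, so free motion has turned into vibration: the entropy term alone comes to +14.9 kcal/mol; the remaining +1.7 kcal/mol of the correction comes from zero-point energy and thermal enthalpy. Leaving the class aside and counting all 22,021 computed steps in which two molecules become one, none larger than 28 non-hydrogen atoms, the median correction is +18.1 kcal/mol, four in five from +16.1 kcal/mol to +19.7 kcal/mol; for a similar step of a class not counted here: add 18.1 kcal/mol to its electronic reaction energy; margin 2.0 kcal/mol. That count is mostly of cycloadditions, though, and a whole class of any kind can lie outside its margin, often at about 15 kcal/mol. The 40 steps counted for this class have their median correction at +16.9 kcal/mol, and four in five of the corrections lie between +15.8 kcal/mol and +17.7 kcal/mol; this step lies inside that range. The reaction energy in free energy of a further step of this class is estimated by its electronic reaction energy plus 16.9 kcal/mol, the margin being 1.1 kcal/mol (how far that range reaches from its median); a margin here is on the correction alone, not on the reaction energy's own accuracy. On this step the coarser rule gives -2.1 kcal/mol against -3.6 kcal/mol computed: 1.5 kcal/mol apart, inside the coarser rule's margin of 2.0 kcal/mol. The class's rule, worked likewise: -20.2 kcal/mol plus 16.9 kcal/mol gives -3.3 kcal/mol, 0.3 kcal/mol from the computed -3.6 kcal/mol, inside the class's margin of 1.1 kcal/mol; here the class's rule comes nearer.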